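I start at the reactant end of the path, and I read the structures. The reaction as drawn is `C1CC[S:5]CC1.C[CH2:8][Cl:2]>>C[CH2:8][S+:5]1CCCCC1.[Cl-:2]`. The left partner is a saturated six-membered ring: five carbons and one sulfur. That sulfur carries the label S5. It is bonded to two ring carbons and bears no formal charge. The other partner is a chain of two carbons with a chlorine at one end. The methylene carbon is C8, and it holds the methyl group and the chlorine, Cl2. The methyl carbon carries no label, and the ring carbons carry none either. As drawn, from left to right, this step is a bimolecular alkylation of a sulfide by an alkyl halide to a sulfonium salt.

Now I compare the two sides. On the right, S5 has three carbon neighbours and a formal positive charge. C8 stands between the methyl group and S5. Cl2 stands alone with a formal negative charge. I count the changes and commit to them. S5-C8 forms. C8-Cl2 breaks. The ring stays as drawn on both sides, and the methyl group does too. That leaves me two bonds to follow.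

What is open now is the height of the path and the place of its transition state. To put heights on this, I fix the terms: the level is B3LYP-D3(BJ)/ma-def2-SVP (with p functions on hydrogen) in a conductor-like polarizable continuum model of acetonitrile and the energies are given in electronic energy, unless something else is named; a barrier is counted from the complex of the two partners; the geometries were optimised in that medium too. For the bonds I fix one term more: the charges are IAO charges and the bond orders are of Wiberg's kind, in the IAO basis.

Now I go to S5-C8 and C8-Cl2 on the climb. 23% into the stretch of the path in which the bonds change, the electronic energy at B3LYP-D3(BJ)/ma-def2-SVP (with p functions on hydrogen) in a conductor-like polarizable continuum model of acetonitrile stands at 12.5 kcal/mol above the complex of the two partners; S5-C8 is 2.76 Å long (bond order 0.14), C8-Cl2 is 2.16 Å long (0.70).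

Where does the transition state lie? The transition state lies at 47% of the stretch of the path in which the bonds change. How high is it? The calculation gives a barrier of 16.6 kcal/mol in electronic energy above the complex of the two partners at B3LYP-D3(BJ)/ma-def2-SVP (with p functions on hydrogen) in a conductor-like polarizable continuum model of acetonitrile. Beside it stands a barrier of 24.3 kcal/mol in electronic energy above the complex of the two partners at ωB97M-V/def2-TZVP//B3LYP-D3(BJ)/ma-def2-SVP (with p functions on hydrogen) in a conductor-like polarizable continuum model of acetonitrile. How far have the bond changes come there? Judged by how far the bond changes have come at the transition state, 48% on average (under 40% early, over 60% late), the transition state is central; the per cent of the stretch says where it lies on the way, which is another measure. Along the path the bonds change in one stage.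

I return to S5-C8 and C8-Cl2 once more. 97% into the stretch of the path in which the bonds change, the electronic energy at B3LYP-D3(BJ)/ma-def2-SVP (with p functions on hydrogen) in a conductor-like polarizable continuum model of acetonitrile stands at 2.0 kcal/mol above the complex of the two partners; S5-C8 is 2.00 Å long (bond order 0.87), C8-Cl2 is 2.90 Å long (0.05). At 97% of that stretch the path is not yet at its end: the energy there lies 12.4 kcal/mol above the minimum at the product end of the path. The step comes out with a reaction energy of -10.4 kcal/mol in electronic energy between the minima at the two ends of the path at B3LYP-D3(BJ)/ma-def2-SVP (with p functions on hydrogen) in a conductor-like polarizable continuum model of acetonitrile.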